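Let us begin with what we can read off the board. We have `C/[N:6]=[N+:3](\C)[N-:1]C(=O)C(F)(F)F` and `CO[C:7]#[CH:4]`. In the first molecule N1 carries the trifluoroacetyl group and the formal negative charge. N3 sits in the middle with a methyl group and the formal positive charge, and N6 at the other end carries a methyl group. In the alkyne, C7 carries the methoxy group and C4 carries a hydrogen.

Each end of the nitrogen chain can bond to either alkyne carbon, and that gives us the fork. Path 1 is drawn as `C/[N:6]=[N+:3](\C)[N-:1]C(=O)C(F)(F)F.CO[C:7]#[CH:4]>>CO[C:7]1=[CH:4][N:6](C)[N:3](C)[N:1]1C(=O)C(F)(F)F`, with N6-C4 and N1-C7 as the new bonds. Path 2 is drawn as `C/[N:6]=[N+:3](\C)[N-:1]C(=O)C(F)(F)F.CO[C:7]#[CH:4]>>CO[C:7]1=[CH:4][N:1](C(=O)C(F)(F)F)[N:3](C)[N:6]1C`, with N6-C7 and N1-C4 as the new bonds. Either way, two bonds form and we end with a ring of five atoms: N1, N3, N6, C4 and C7. N6-N3 drops to a single bond, and C4-C7, drawn as a triple bond, ends up as a double bond in the ring.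

What would someone with only these drawings say? The forecaster reasoned that the oxygen lone pair would push density onto C4 and make C4 the nucleophilic end of the alkyne. The forecaster argued that the trifluoroacetyl group should make N1 the electrophilic terminus and leave N6 as the donor-like one, but this is probably mistaken: the group stabilises the negative charge on N1, and N6 is more likely the electrophilic end. Path 2 would then pair C4 with N1 and C7 with N6. On the forecaster's premise, path 1 would pair like with like, and the forecaster expected poorer charge complementarity there. The forecaster thought that the acyl group on N1 should also approach the hydrogen-bearing C4 with greater ease than the methoxy-bearing C7. The forecaster expected that path 2 would have the lower barrier.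

The level is ωB97M-V/def2-TZVP//B3LYP-D3(BJ)/def2-SVP in the gas phase and the energies are given in electronic energy, unless something else is named; a barrier is counted from the separated molecules. On the barriers themselves, the blind forecast that path 2 would have the lower barrier does not hold: the barrier in electronic energy above the separated molecules at ωB97M-V/def2-TZVP//B3LYP-D3(BJ)/def2-SVP in the gas phase on path 1, 11.6 kcal/mol, and that on path 2, 10.8 kcal/mol, are about the same. The barrier in electronic energy above the separated molecules at ωB97M-V/def2-TZVP//B3LYP-D3(BJ)/def2-SVP in the gas phase of path 2 and that of path 1 lie 0.8 kcal/mol apart, which counts as about the same. Path 2 and path 1 lie too close to name a winner.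

Now we walk up to the saddle points, where the reacting atoms form a ring of five atoms on each path. How far have the new bonds come there? Bond orders are Wiberg bond orders in the IAO basis, at B3LYP-D3(BJ)/def2-SVP. The transition state is early in both paths.

We take path 1 and write its two distances on the board: N1-C7 at the transition state of path 1, 2.43 Å, is longer than N6-C4, 2.04 Å. N6-C4 has covered 35% of the way to its product bond order at the transition state of path 1, and N1-C7 has covered 21% of the way to its product bond order.

Next we do the same for path 2, where N6-C7 at the transition state of path 2, 2.08 Å, is shorter than N1-C4, 2.27 Å. N6-C7 has covered 31% of the way to its product bond order at the transition state of path 2, and N1-C4 has covered 26% of the way to its product bond order. N6-C7 and N1-C4 are about equally far along at the transition state of path 2.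

Then we look at the two ring products, and here the reaction energy in electronic energy between the separate, relaxed molecules of the two sides at ωB97M-V/def2-TZVP//B3LYP-D3(BJ)/def2-SVP in the gas phase on path 2, -69.9 kcal/mol, is lower than that on path 1, -66.9 kcal/mol. One pair of barriers remains for the board, and for this pair the barrier in electronic energy above the separated molecules at B3LYP-D3(BJ)/def2-SVP in the gas phase on path 2, 4.9 kcal/mol, is higher than that on path 1, 3.6 kcal/mol.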